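What changes, atom by atom, in this step?

Start with the groups on and next to the reacting atoms in `C[C:2](C)([S@@+:8](c1ccc(Cl)cc1)[CH2-:1])[CH3:6]`. The sulfur S8 bears a formal positive charge and three carbon groups: a chlorophenyl ring with its chlorine para to the sulfur, the methylene carbon C1, and C2. C1 bears the formal negative charge and two hydrogens. C2 belongs to a tert-butyl group: besides S8 it bears two unlabelled methyl groups and C6, a third methyl carbon, and one hydrogen of C6 is named H6. S8 is also drawn with a defined configuration. The whole step is drawn as `C[C:2](C)([S@@+:8](c1ccc(Cl)cc1)[CH2-:1])[CH3:6]>>Clc1ccc([S:8][CH3:1])cc1.C[C:2](C)=[CH2:6]`.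

The step drawn here, read from left to right, is an alpha',beta elimination of a free sulfonium ylide over five centres, the ylide carbon taking the beta hydrogen, giving an alkene and a sulfide.

Two molecules stand on the product side, and neither carries a formal charge. One is `[CH3:1][S:8]c1ccc(Cl)cc1`, a methyl aryl sulfide, in which C1 is a methyl carbon with the former H6 as its third hydrogen and S8 has two carbon partners. The other is `[CH2:6]=[C:2](C)C`, the alkene, in which C6 bears two hydrogens. The new bond is H6-C1. The H6-C6 bond breaks, and C2-S8 is lost. C6-C2 rises to a double bond.

Electronic energies in the gas phase are used throughout; each reaction energy is taken between the separate, relaxed molecules of the two sides; the geometries come from B3LYP-D3(BJ)/def2-SVP and stay the same at both levels.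

From B3LYP-D3(BJ)/def2-SVP to B3LYP-D3(BJ)/def2-TZVP this step's reaction energy goes from -32.9 kcal/mol to -31.6 kcal/mol: a shift of +1.3 kcal/mol.

Among the 62 steps counted for this class, the median shift is +1.6 kcal/mol and eight of ten fall between +0.6 kcal/mol and +2.6 kcal/mol; this step is among those counted and lies inside that span.

As to a further step of the class, add 1.6 kcal/mol to the value at B3LYP-D3(BJ)/def2-SVP, and the result estimates that step's reaction energy at B3LYP-D3(BJ)/def2-TZVP, with a margin of 1.0 kcal/mol, as far as that span reaches from the median; the margin is on the shift between the two levels alone, not on how accurate either level is; a margin of more than half the median (1.0 kcal/mol on 1.6 kcal/mol) leaves the sign of the shift settled in eight cases of ten and its size open between +0.6 kcal/mol and +2.6 kcal/mol: what carries over is which way, not how far.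

For this step the rule yields -32.9 kcal/mol plus 1.6 kcal/mol, that is -31.3 kcal/mol, where B3LYP-D3(BJ)/def2-TZVP gives -31.6 kcal/mol, a gap of 0.3 kcal/mol, inside the margin; taken over unchanged, the value at B3LYP-D3(BJ)/def2-SVP would lie 1.3 kcal/mol from the one at B3LYP-D3(BJ)/def2-TZVP.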